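Which bonds change in `C[n:2]1[n:5][n:4][c:9](-c2ccc(-c3ccc(Br)cc3)cc2)[n:3]1>>C[N-:2][N+:3]#[C:9]c1ccc(-c2ccc(Br)cc2)cc1.[N:5]#[N:4]`, and what barrier does this step carry?

The step drawn here, read from left to right, is a loss of dinitrogen from a 2,5-disubstituted tetrazole to a nitrile imine.

The bonds to break are C9-N4 and N2-N5, and no bond forms between atoms that were apart. C9-N3 and N5-N4 stay in place, and each ends as a triple bond. The reactant `C[n:2]1[n:5][n:4][c:9](-c2ccc(-c3ccc(Br)cc3)cc2)[n:3]1` is one neutral molecule built on a five-membered ring of one carbon and four nitrogens. Read round the ring, the atoms run N2, N5, N4, C9, N3 and back to N2. N2 bears a methyl group and C9 bears the large aryl substituent, while N3, N4 and N5 bear no substituent. That substituent is a phenyl ring joined at its para position to a second phenyl ring, and the second ring has a bromine at its para position. Both phenyl rings and the bromine lie outside the list of changing bonds and are drawn alike on both sides of the arrow.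

N4 and N5 are neighbours in the ring, and the two breaking bonds are the ones that tie this pair to the remaining atoms: C9-N4 at one end and N2-N5 at the other. Cutting both opens the ring in two places and divides it into a two-atom unit and a three-atom chain. The two-atom unit is the dinitrogen `N#N`. The chain is the open molecule `C[N-:2][N+:3]#[C:9]c1ccc(-c2ccc(Br)cc2)cc1`, with N3 in the middle, N2 at one end and C9 at the other. New in it are the triple bond from N3 to C9, a formal positive charge on N3, and a formal negative charge on N2, which still bears its methyl group.

Both barriers count from the reactant at its lowest located minimum, at B3LYP-D3(BJ)/def2-SVP, with geometries and harmonic frequencies of that level, as an ideal gas at 298.15 K and 1 atm; in this class one molecule passes through the saddle point.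

A Gibbs free energy of activation adds to the electronic barrier the changes in zero-point energy, thermal enthalpy and, times minus the temperature, entropy.

The barrier goes from 44.1 kcal/mol in electronic energy to 39.3 kcal/mol in free energy: by -4.8 kcal/mol.

One molecule keeps its translation and nearly all its rotation: the entropy term alone comes to -1.7 kcal/mol.

197 reactions counted for the class: a median correction of -4.7 kcal/mol, four in five between -5.0 kcal/mol and -4.1 kcal/mol; here it lies inside that range.

Taking 4.7 kcal/mol off the electronic barrier of each of these reactions gave the one in free energy to within 0.6 kcal/mol in at least four cases in five: the margin to keep.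

44.1 kcal/mol less 4.7 kcal/mol leaves 39.4 kcal/mol; computed: 39.3 kcal/mol; the gap, 0.1 kcal/mol, lies inside the margin.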